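`COC[C:7]#[CH:9].C[BH:4]C`

Which bonds does this step make and break, and between which atoms? A methoxymethyl group sits on C7 of the alkyne, a hydrogen sits on C9, and two methyl groups and H4 sit on B4 of the borane: `COC[C:7]#[CH:9].C[BH:4]C>>COC/[CH:7]=[CH:9]/[B:4](C)C`. The step drawn here, read from left to right, is a hydroboration of an alkyne by a free monomeric borane, boron and hydrogen adding to one side over four centres. The left side holds two molecules. The first, `COC[C:7]#[CH:9]`, is a terminal alkyne whose triple bond joins C7 and C9. The second, `C[BH:4]C`, is dimethylborane, with H4 as the one hydrogen on B4. The right side holds one molecule, the alkenylborane `COC/[CH:7]=[CH:9]/[B:4](C)C`. Two bonds are new there: C9-B4 puts boron on the terminal carbon, and C7-H4 puts the hydrogen from boron on the carbon that bears the methoxymethyl group. One bond is gone, B4-H4. C9-C7 is drawn triple on the left and double on the right. Across that double bond, the methoxymethyl group on C7 and the dimethylboryl group on C9 are drawn trans. The geometries, the harmonic frequencies and the energies all come from one level, B3LYP-D3(BJ)/def2-SVP in the gas phase; for both reaction energies the reactant side's energy is taken off the product side's: a difference between the separate, relaxed molecules of the two sides; throughout this class two molecules become one. This step's reaction energy: -55.9 kcal/mol in electronic energy, -51.4 kcal/mol with zero-point energy; the correction is +4.5 kcal/mol. Every vibration keeps some energy even at absolute zero, its zero-point energy; two molecules end as one, so free motion has turned into further vibrations, and the product side holds more zero-point energy. Class aside, over 22,029 computed steps in which two molecules become one, none larger than 28 non-hydrogen atoms, the median of the corrections is +4.5 kcal/mol and four in five fall between +3.4 kcal/mol and +5.6 kcal/mol; for a step whose class is not counted, that gives: electronic reaction energy plus 4.5 kcal/mol, margin 1.1 kcal/mol. That count is mostly of cycloadditions, though, and a whole class of any kind can lie outside its margin. Among 104 counted steps of this class the median correction is +4.4 kcal/mol; +3.8 kcal/mol to +4.6 kcal/mol holds four in five; this step's own correction lies inside that range. The class's rule gives a further step's reaction energy with zero-point energy as its electronic reaction energy plus 4.4 kcal/mol, give or take 0.6 kcal/mol, as far as that range reaches from the median; such a margin covers the correction alone and says nothing of how accurate either reaction energy is. On this step the rule by the count of molecules gives -51.4 kcal/mol, which is the computed value to the tenth. The class's rule yields -55.9 kcal/mol plus 4.4 kcal/mol, that is -51.5 kcal/mol, and leaves 0.1 kcal/mol to the computed -51.4 kcal/mol: inside the class's margin of 0.6 kcal/mol; the nearer estimate is the coarser one.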